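The reaction as drawn is `CN1CCN(CC1)c1ccc(C(/C=C/c2cnc(/[CH:4]=[CH:3]/C(=O)NO)cc2)=O)cc1.[cH:9]1o[cH:1][cH:5][cH:7]1>>c1c(ncc(c1)/C=C/C(c1ccc(cc1)N1CCN(C)CC1)=O)[C@@H:4]1[C@@H:3](C(NO)=O)[C@H:1]2[CH:5]=[CH:7][C@@H:9]1O2`. In the substrate, C3 and C4 are joined by a double bond; C3 bears the hydroxamic acid group and C4 bears a pyridine ring. In the furan, C1 and C9 are the two carbons bonded to the ring oxygen, with C5 bonded to C1 and C7 bonded to C9. C4-C9 and C3-C1 form as new bonds. C4-C3 falls to a single bond, C9-C7 and C5-C1 each drop to a single bond, and C7-C5 rises to a double bond. In the product the oxygen atom bridges C1 and C9.

This is a Diels-Alder reaction.

The forecaster was given the drawings, the bonds that change, the method and the questions, and no number. The forecaster reasoned that the furan should be a poor diene because reaction would cost it its aromatic stabilisation. The forecaster judged the hydroxamic acid carbonyl on C3 to be a fairly weak acceptor. The forecaster reasoned that the pyridine ring on C4 should be electron-poor and that its enone arm should deplete it further. The forecaster expected the alkene to give up conjugation with the extended aryl system. The forecaster reasoned that dispersion between the furan and the large substrate should lower the barrier a little. The forecaster expected these points to come down to one figure for the barrier.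

The forecaster thought the lengths at the saddle point were the subtle part. The forecaster reasoned that the two acceptors should pull in opposite directions. The forecaster argued that the carbonyl should make C4 the electrophilic end and that the pyridine with its enone should make C3 electrophilic. The forecaster expected these effects to largely cancel. The forecaster judged the extended pyridyl acceptor to be slightly stronger than the hydroxamic acid group. The forecaster concluded that C3-C1 should be the shorter of the two forming bonds and that C4-C9 should be the longer.

The neural network potential OrbMol v2 yielded both geometries and energies. The potential aims to copy ωB97M-V with def2-TZVPD. Geometries and energies both include a correction from a small network taught on like steps at the potential's target DFT level. The measure is gas-phase electronic energy, from the separate molecules. This step has an activation barrier of 19.1 kcal/mol, and the blind guess of 20.0 kcal/mol for the barrier was 0.9 kcal/mol too high. The two sides of the equation are separated by an energy of reaction of -9.6 kcal/mol between the separated, relaxed molecules of the two sides. The path was traced from one starting conformer.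

Now the bonds themselves, where GFN2-xTB yielded both the charges and the Wiberg bond orders. The saddle point shows a C4-C9 bond order of 0.38 in the transition structure and a C3-C1 bond order of 0.35. The alkene bond has a C4-C3 bond order of 1.38. In the furan ring the same structure has a C9-C7 bond order of 1.29, a C7-C5 bond order of 1.57 and a C5-C1 bond order of 1.29.

The optimised product geometry has C4-C9 measuring 1.57 Å at the path's end and C3-C1 at 1.57 Å at the product end. The saddle point has C4-C9 measuring 2.07 Å at the saddle point, and the guess of 2.25 Å for C4-C9 ended up 0.18 Å too long. C4-C9 at the saddle, 2.07 Å, is shorter than C3-C1, 2.12 Å, and the blind forecast of 2.17 Å for C3-C1 at the transition state ended up 0.05 Å too long. The carbonyl group on the alkene lies under the diene (endo), and the other approach is not told here.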